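Which bonds must be made and broken in `CC(=O)[N-:6]/[N+:5](C)=[N:4]/C.C[C:8]([N+](=O)[O-])=[CH2:9]>>CC(=O)[N:6]1[N:5](C)[N:4](C)[CH2:9][C@@:8]1(C)[N+](=O)[O-]`?

As drawn, from left to right, this step is a 1,3-dipolar cycloaddition of an azimine to an alkene.

Two bonds form, N4-C9 and N6-C8, and no bond breaks. The azimine is a chain of three nitrogens. N6, at one end of the chain, carries a formal negative charge and an acetyl group. N5, the middle atom, carries a formal positive charge and a methyl group. N4, at the other end, carries a methyl group and is drawn double to N5. In the alkene, C9 is a methylene end, and C8 carries a methyl group and a nitro group. N4-N5 drops to a single bond, and C9-C8 drops to a single bond. The product holds a five-membered ring, running N6, N5, N4, C9, C8. N5 and N6 carry no formal charge there, and C8 is a stereocentre. At the saddle point the reacting atoms form a ring of five atoms, and its shape is exo, with the nitro group as the reference group.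

Nothing was optimised in a solvent model: the gas-phase geometries are kept, and the energy in such a model is computed on them as they are; the level is B3LYP-D3(BJ)/def2-SVP throughout, and the kind of energy is electronic; the zero of every barrier is the separated molecules. This step's barrier is 2.5 kcal/mol in the gas phase and 3.6 kcal/mol in a conductor-like polarizable continuum model of acetonitrile; the shift with the change of medium is +1.1 kcal/mol. Across the 203 steps counted in this class, the median shift of the barrier is +4.1 kcal/mol; eight of ten lie between +1.7 kcal/mol and +6.3 kcal/mol; this step is one of the counted; it lies below that span. Should a further step of the class come up, add 4.1 kcal/mol to its barrier in the gas phase to estimate the one in the conductor-like model of acetonitrile; the margin on that is 2.4 kcal/mol (so far does the span reach from its median); the margin takes up the spread of the shift: how near a continuum model comes to a real solvent is another matter; more than half of the median shift is margin here (2.4 kcal/mol of 4.1 kcal/mol): the direction carries to a further step, the size much less so. With this step's own numbers the rule reads 2.5 kcal/mol plus 4.1 kcal/mol, or 6.6 kcal/mol, beside 3.6 kcal/mol computed in the conductor-like model of acetonitrile; the gap, 3.0 kcal/mol, lies outside the margin; without the 4.1 kcal/mol of the rule the gap is 1.1 kcal/mol, the smaller of the two: here the 4.1 kcal/mol takes the estimate further off. B3LYP-D3(BJ)/def2-SVP puts this step's gas-phase barrier too low: on the same geometries ωB97M-V/def2-TZVP gives 12.0 kcal/mol.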